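`C[Si](C)(C)C[C:5](=O)[O:7]/[CH:8]=[CH:9]\[CH:4]=[N:3]\C>>C[Si](C)(C)C[C:5](=O)[N:3](C)/[CH:4]=[CH:9]\[CH:8]=[O:7]`

`CC(C)(C)[C:5](=O)[O:7]/[CH:8]=[CH:9]\[CH:4]=[N:3]\C>>CC(C)(C)[C:5](=O)[N:3](C)/[CH:4]=[CH:9]\[CH:8]=[O:7]`

Each of the two reactions drawn here, read from left to right, is a 1,5-shift of an acyl group from oxygen to nitrogen.

Both reactions share one reacting framework. A chain of five atoms, O7, C8, C9, C4 and N3, links the single-bonded oxygen of an ester to the nitrogen of an imine, with double bonds between C8 and C9 and between C4 and N3, and a methyl group on N3. The acyl group stands on O7, and its carbonyl carbon is C5. In each reaction the N3-C5 bond forms and the O7-C5 bond breaks. Along the chain, C4-C9 rises to a double bond and C8-O7 rises to a double bond; N3-C4 drops to a single bond and C9-C8 drops to a single bond. The one group that is changed stands on C5 itself, an atom at which a bond forms and a bond breaks. In the (trimethylsilyl)methyl member, C5 carries a methylene unit bonded to a silicon atom with three methyl groups; in the tert-butyl member, it carries a carbon with three methyl groups. Each product is an amide, with the acyl group on N3 and a chain through C4 and C9 that ends in an aldehyde, C8 and O7.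

Two barriers that lie 1.0 kcal/mol or less apart count as too close to call; both members' barriers are counted from the reactant at its lowest located minimum; one set of geometries, from B3LYP-D3(BJ)/def2-SVP, serves both kinds of energy, and the harmonic frequencies come from there too; the level and the medium stay the same throughout: B3LYP-D3(BJ)/def2-SVP, in the gas phase; zero-point-corrected means that the zero-point energy of the harmonic vibrations is added to the electronic energy.

In electronic energy, the (trimethylsilyl)methyl member has a barrier of 13.7 kcal/mol and the tert-butyl member one of 12.2 kcal/mol: the two lie 1.5 kcal/mol apart, and the tert-butyl member has the lower barrier.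

In the zero-point-corrected energy one finds a barrier of 13.4 kcal/mol for the (trimethylsilyl)methyl member and of 12.1 kcal/mol for the tert-butyl member; between the two lies a gap of 1.3 kcal/mol, the tert-butyl member being the lower.

From electronic energy to the zero-point-corrected energy the (trimethylsilyl)methyl member's barrier moves by -0.3 kcal/mol and the tert-butyl member's by -0.1 kcal/mol; the tert-butyl member's barrier less the (trimethylsilyl)methyl member's makes a gap of -1.5 kcal/mol before the change and of -1.3 kcal/mol after, a move of 0.2 kcal/mol.

Among 171 counted pairs that 150 reactions of the class form, the same change of the kind of energy moves a barrier by 0.2 kcal/mol in the median and a pair's gap by 0.1 kcal/mol, sizes without sign; eight of ten gaps move by 0.3 kcal/mol or less; counted over the 104 pairs whose gap is called in electronic energy: the same order in the zero-point-corrected energy in 100, the other order in none, too close to call in 4; the count holds this pair too.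

If a further pair of this class is in question, the gap in the zero-point-corrected energy is estimated as the gap in electronic energy, plus or minus 0.3 kcal/mol in eight cases of ten; against a gap's 0.1 kcal/mol, a barrier's own median move is 0.2 kcal/mol: twice as much or more; none of these numbers says how accurate the harmonic treatment is.

This pair's own move of the gap, 0.2 kcal/mol, lies within the 0.3 kcal/mol of eight in ten; the order of the two holds, with the tert-butyl member the lower in electronic energy as in the zero-point-corrected energy.

How often such an estimate holds was counted on some computed cases of the class; for further cases it may hold less often.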